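On first sight of the two structures the forecaster reasoned that the carbonyl group should draw density from the alkene carbon next to it, which is probably mistaken, since a conjugated carbonyl draws π density mainly from the far carbon. Let us put the drawing on the whiteboard and keep that thought beside us: `Cl[C:5]#[N+:1][N-:2]c1ccccc1.NC(=O)[CH:8]=[CH2:7]>>NC(=O)[C@@H:8]1[N:2](c2ccccc2)[N:1]=[C:5](Cl)[CH2:7]1`.

The step drawn here, read from left to right, is a 1,3-dipolar cycloaddition of a nitrile imine to an alkene. Partner A is `Cl[C:5]#[N+:1][N-:2]c1ccccc1`, which bears N1, N2 and C5, and partner B is `[CH2:7]=[CH:8]C(N)=O`, which bears C7 and C8.

We begin with what anyone can read off the drawing. Chlorine sits on C5, the phenyl ring sits on N2, and the amide group sits on C8. Two bonds form, C5-C7 and N2-C8. C7-C8 drops to a single bond, and N1-C5 drops from a triple to a double bond. The product carries a five-membered ring. The transition state we follow is the one with the amide carbonyl group s-trans to the reacting C7-C8 double bond.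

From these structures the forecaster mistook C7 for the more nucleophilic end of the alkene, though the amide group makes it the electrophilic end, and expected C5 to be the more electrophilic end of the dipole. On that premise the forecaster reasoned that C5-C7 should be the tighter of the two contacts, since it would join the two most reactive ends with good orbital matching. N2-C8 was thought to be the looser contact, since it would reach the carbon that carries the amide group and a nitrogen shielded by the phenyl ring. The forecaster reasoned that a reactive dipole and an activated alkene should react readily. The forecaster reasoned that this reactivity should set the height of the barrier above the separated partners. The forecaster concluded that the transition state should be early, with both bonds still long.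

Now we turn to the calculation and take one question at a time. How high is the saddle point? Before any energy goes on the board we fix the convention: energies are given in electronic energy with zero-point energy at PBE0-D3(BJ)/def2-TZVP//B3LYP-D3(BJ)/def2-SVP in the gas phase, unless something else is named, and a barrier is counted from the separated molecules.

The saddle point carries a single imaginary frequency of 169i cm-1. The first figure we write down for it is a barrier of 3.2 kcal/mol in electronic energy with zero-point energy above the complex of the two partners at PBE0-D3(BJ)/def2-TZVP//B3LYP-D3(BJ)/def2-SVP in the gas phase. The second figure we write beside it is a barrier of -1.0 kcal/mol in electronic energy with zero-point energy above the separated molecules at PBE0-D3(BJ)/def2-TZVP//B3LYP-D3(BJ)/def2-SVP in the gas phase. The blind forecast of 13.0 kcal/mol for the barrier in electronic energy with zero-point energy above the separated molecules at PBE0-D3(BJ)/def2-TZVP//B3LYP-D3(BJ)/def2-SVP in the gas phase came out 14.0 kcal/mol too high. Counted from the separated molecules this barrier is negative: the two first bind to a complex 4.2 kcal/mol below them, and the saddle point still lies below where they started.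

What about the whole step, from one end to the other? Here we write down a reaction energy of -71.7 kcal/mol in electronic energy with zero-point energy between the separate, relaxed molecules of the two sides at PBE0-D3(BJ)/def2-TZVP//B3LYP-D3(BJ)/def2-SVP in the gas phase.

Next we ask what the saddle point costs each molecule. The electronic distortion energy of partner B at B3LYP-D3(BJ)/def2-SVP in the gas phase, 2.8 kcal/mol, is smaller than that of partner A, 6.0 kcal/mol. The other term on the board is an electronic interaction energy of -13.2 kcal/mol between the two distorted partners at the transition state at B3LYP-D3(BJ)/def2-SVP in the gas phase. What do the frontier orbitals say? We set the two pairings side by side. The gap from the HOMO of partner A to the LUMO of partner B at B3LYP-D3(BJ)/def2-SVP, 4.9 eV, is larger than the gap from the HOMO of partner B to the LUMO of partner A at B3LYP-D3(BJ)/def2-SVP, 4.5 eV.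

Then comes the geometry. We start with the carbon-carbon contact, where the optimised structure has a C5-C7 distance of 2.45 Å at the transition state. The forecast of 2.20 Å for C5-C7 came out 0.25 Å too short. Now the nitrogen-carbon contact, where the calculation finds an N2-C8 distance of 2.52 Å. The forecast of 2.60 Å for N2-C8 came out 0.08 Å too long, which counts as a hit. For scale we go to the finished ring, where the path ends with a C5-C7 distance of 1.51 Å at the product end of the path and an N2-C8 distance of 1.47 Å.

How does the motion over the saddle point divide between those two bonds? Of the stretching of the two forming bonds in the imaginary mode, C5-C7 makes up 73%. The path runs in two stages through a single transition state, with no minimum between them.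

We need a second convention, this time for the electrons: the charges are IAO charges and the bond orders are of Wiberg's kind, in the IAO basis, at B3LYP-D3(BJ)/def2-SVP. As for the charge, partner A has given up 0.03 e of charge at the transition state, and partner B has taken up 0.03 e of charge at the transition state.

Back at the saddle point, we write down C5-C7 with a bond order of 0.19 at the transition state and N2-C8 with a bond order of 0.13. Beside them go the two bonds already present, C7-C8 with a bond order of 1.73 and N1-N2 with a bond order of 1.46. How far has the bond making come? The two forming bonds have made 16% of their change in bond order on average. The blind forecast that the transition state would be early holds: this is an early transition state.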